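`N#Cc1ccc([C:9]#[N+:2][S-:8])cc1.C[C:4]#[C:7]Br`

Read the partners off the drawing. On one side C9 carries a phenyl ring with a cyano group para to it, and C9 is bonded to N2, which in turn is bonded to S8. N2 has the formal positive charge and S8 the formal negative one. On the other side sits an alkyne with no hydrogen on either reacting carbon: C4 carries a methyl group and C7 carries a bromine. The step as drawn: `N#Cc1ccc([C:9]#[N+:2][S-:8])cc1.C[C:4]#[C:7]Br>>C[c:4]1[s:8][n:2][c:9](-c2ccc(C#N)cc2)[c:7]1Br`.

As drawn, from left to right, this step is a 1,3-dipolar cycloaddition of a nitrile sulfide to an alkyne.

Two bonds form, C9-C7 and S8-C4. Each partner brings two atoms to them: C9 and S8 are the ends of the chain, C4 and C7 the ends of the alkyne's triple bond. C9, the carbon with the aryl group, is joined to C7, the carbon with the bromine; S8 is joined to C4, the carbon with the methyl group. N2 gets no new partner and stays between S8 and C9. Every atom on the left is still there on the right. The product as drawn holds a five-membered ring of one sulfur, one nitrogen and three carbons. In that ring the bromine-bearing carbon has the aryl-bearing carbon on one side and the methyl-bearing carbon on the other. C9-N2 and C7-C4 are drawn as triple bonds on the left and as ring bonds on the right. The cyano group is drawn alike on both sides.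

The drawing stops there. Still open are where the top of the path lies, how high it is, and what the two new bonds look like along the way.

Note for later: unless something else is named, an energy here is an electronic energy at B3LYP-D3(BJ)/def2-SVP in the gas phase, and a barrier is counted from the complex of the two partners. The charges are IAO charges and the bond orders are of Wiberg's kind, in the IAO basis.

Where does the transition state lie? The transition state comes at 22% of the stretch of the path in which the bonds change. Judged by how far the bond changes have come, the transition state is early.

How high is it? At the saddle point the calculation finds a 17.1 kcal/mol barrier in electronic energy above the complex of the two partners at B3LYP-D3(BJ)/def2-SVP in the gas phase. Beside it stands an 18.7 kcal/mol barrier in electronic energy above the complex of the two partners at ωB97M-V/def2-TZVP//B3LYP-D3(BJ)/def2-SVP in the gas phase.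

Now look at C9-C7 and S8-C4. 25% into the stretch of the path in which the bonds change, the electronic energy at B3LYP-D3(BJ)/def2-SVP in the gas phase stands at 17.0 kcal/mol above the complex of the two partners; C9-C7 is 2.32 Å long (bond order 0.25), S8-C4 is 2.70 Å long (0.25).

Then C9-C7 and S8-C4 again. 97% into that stretch the energy stands at -57.4 kcal/mol; C9-C7 is 1.48 Å long (bond order 1.16), S8-C4 is 1.89 Å long (1.07).

At 97% of that stretch the path is not yet at its end: the energy there lies 17.2 kcal/mol above the minimum at the product end of the path. The whole step comes with a reaction energy in electronic energy between the minima at the two ends of the path at B3LYP-D3(BJ)/def2-SVP in the gas phase that comes to -74.6 kcal/mol. With the geometries unchanged, a better level, ωB97M-V/def2-TZVP, gives this step a reaction energy of -84.6 kcal/mol.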